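Look at which groups sit on the reacting atoms in `[H]/[O+:6]=[C-:3]/[CH:4](CN=O)[CH3:7]>>O=NC/[CH:4]=[C:3](\[OH:6])[CH3:7]`: C3 carries O6 and C4 and nothing else, while C4 carries a hydrogen, the methyl carbon C7 and a methylene that bears the nitroso group. What changes in this step is this: a carbon-carbon bond forms, a carbon-carbon bond breaks, a carbon-carbon single bond becomes a double bond and a carbon-oxygen double bond becomes a single bond; the class of this step holds steps that start from one molecule, taken from a public data set and computed anew, that share one pattern of such changes with it. Of a structure only the changing bonds, and which of them have an atom in common, decide on membership; 10 non-hydrogen atoms is the largest member's size.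

What is the reactant, then? You have one open-chain molecule, and the atom to watch is C3, with two neighbours. The drawing gives O6 a hydrogen and a formal plus charge, gives C3 a formal minus charge, and joins the two by a double bond. Which atoms take part? There are four of them: C3, C4, C7 and O6. What happens to the methyl group? It moves from C4 to its neighbour C3: C7-C4 breaks and the new bond C7-C3 forms. In the same step, C3-O6 drops to a single bond and C3-C4 rises to a double bond. At the saddle point, you can picture C3, C4 and C7 as a three-membered ring, with O6 outside it. And the product? You now have a neutral molecule with a new carbon-carbon double bond between C3 and C4, where C3 bears the hydroxyl group and the methyl group.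

Gas phase, electronic energies, barriers from the minimum at the reactant end of the path; the geometries come from B3LYP-D3(BJ)/def2-SVP. At B3LYP-D3(BJ)/def2-SVP this step's barrier is 31.6 kcal/mol, at ωB97M-V/def2-TZVP 32.0 kcal/mol: a move by +0.4 kcal/mol. The 62 steps of its class computed alike show +2.4 kcal/mol in the median for that change, eight of ten between +0.4 kcal/mol and +3.7 kcal/mol: this step lies at the lower edge of that span. What carries over to a next step computed alike is the barrier at B3LYP-D3(BJ)/def2-SVP plus the class's median, with an allowance of 2.0 kcal/mol, as an estimate of the barrier at ωB97M-V/def2-TZVP: it held in eight of ten or more of these steps. Left as it stands, this step's 31.6 kcal/mol at B3LYP-D3(BJ)/def2-SVP lies 0.4 kcal/mol from its barrier at ωB97M-V/def2-TZVP; once the median is added the distance is 2.0 kcal/mol (the sum: 34.0 kcal/mol): within the allowance; here the barrier at B3LYP-D3(BJ)/def2-SVP taken as it is lies nearer than the sum. This step is one of the 62 steps counted.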